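Start with what sits on the reacting atoms. In `CC[C:8](C)=[N+:7]=[N-:4]` the carbon C8 carries an ethyl and a methyl group and is doubly bonded to N7, which is bonded in turn to the terminal nitrogen N4. In `FC(F)(F)[C:5]#[CH:3]` the carbon C5 bears the trifluoromethyl group, and C3 bears only a hydrogen. The product `CC[C@:8]1(C)[N:7]=[N:4][C:5](C(F)(F)F)=[CH:3]1` is a ring of five atoms. To get there, C8-C3 forms and N4-C5 forms, C8-N7 drops to a single bond, and C3-C5 drops to a double bond.

How high is the climb? The forecaster reasoned that the two alkyl groups on the diazo carbon should make that partner a strong donor of electrons. It reasoned that the trifluoromethyl group should make the alkyne a good taker of them. The pairing was thought to be well matched, so the barrier would sit below that of a plain alkyne. Against that, the forecaster expected some cost from the ethyl and methyl groups as the new bonds close.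

For the reaction energy, the forecaster argued that two pi bonds would be traded for two sigma bonds, which should release a great deal of energy. It thought that a carbon with four single bonds in the ring would take back some of the gain.

A convention before any energy: unless something else is named, an energy here is an electronic energy at ωB97M-V/def2-TZVP on geometries from B3LYP-D3(BJ)/def2-SVP in the gas phase, and a barrier is counted from the separated molecules. For this saddle point the calculation gives a barrier in electronic energy above the separated molecules at ωB97M-V/def2-TZVP//B3LYP-D3(BJ)/def2-SVP in the gas phase that comes to 5.8 kcal/mol. The blind forecast of 11.0 kcal/mol for the barrier in electronic energy above the separated molecules at ωB97M-V/def2-TZVP//B3LYP-D3(BJ)/def2-SVP in the gas phase came out 5.2 kcal/mol too high. The product side comes out with a reaction energy of -65.2 kcal/mol in electronic energy between the separate, relaxed molecules of the two sides at ωB97M-V/def2-TZVP//B3LYP-D3(BJ)/def2-SVP in the gas phase. On that quantity, the blind forecast of -50.0 kcal/mol for the reaction energy in electronic energy between the separate, relaxed molecules of the two sides at ωB97M-V/def2-TZVP//B3LYP-D3(BJ)/def2-SVP in the gas phase came out 15.2 kcal/mol too high.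

The same saddle point can be quoted with other figures once the method is swapped, and on the geometries optimised at B3LYP-D3(BJ)/def2-SVP, the saddle point's and those of the minima on both sides, the barrier in electronic energy above the separated molecules in the gas phase comes to 3.2 kcal/mol at B3LYP-D3(BJ)/def2-SVP, 5.3 kcal/mol at B3LYP-D3(BJ)/def2-TZVP, 4.6 kcal/mol at M06-2X/6-311+G(d,p), 4.5 kcal/mol at M06-2X/6-31G(d) and 5.8 kcal/mol at ωB97M-V/def2-TZVP. Set against the method that produced the geometries, in electronic energy in the gas phase, the change from B3LYP-D3(BJ)/def2-SVP to B3LYP-D3(BJ)/def2-TZVP//B3LYP-D3(BJ)/def2-SVP raises the barrier, counted from the separated molecules, by 2.1 kcal/mol. Next, in electronic energy in the gas phase, the change from B3LYP-D3(BJ)/def2-SVP to M06-2X/6-311+G(d,p)//B3LYP-D3(BJ)/def2-SVP raises the barrier, counted from the separated molecules, by 1.4 kcal/mol. Finally, in electronic energy in the gas phase, the change from B3LYP-D3(BJ)/def2-SVP to M06-2X/6-31G(d)//B3LYP-D3(BJ)/def2-SVP raises the barrier, counted from the separated molecules, by 1.3 kcal/mol.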